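Student: What happens in this step, `c1c(Cn2c3nc(-c4c[nH]nc4)c[n:2]c3nc2)cc2c(nccc2)c1.C=C[CH2:6][Br:4]>>n1[nH]cc(-c2nc3c([n+:2]([CH2:6]C=C)c2)ncn3Cc2ccc3ncccc3c2)c1.[Br-:4]`?

Tutor: Begin with the groups on the reacting atoms. In the allyl bromide, C6 is a methylene carbon bonded to Br4 and to the vinyl group. In the substrate, N2 is a ring nitrogen with no hydrogen on it. Its ring neighbours are a ring-fusion carbon and a carbon with one hydrogen, and the next ring atom along carries the pyrazole ring.

As drawn, the step is an SN2 attack on an alkyl halide by a pyridine-type nitrogen. Comparing the two sides of the drawing, N2-C6 forms and C6-Br4 breaks, and in the product N2 has a formal positive charge, with a bromide ion beside it.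

Three questions are open. How long are these two bonds at the saddle point, how far has each one changed there, and how high is the barrier?

Take the lengths. The two outer pictures show C6-Br4 of length 1.96 Å at the start of the path and N2-C6 measuring 1.48 Å in the path's last minimum. The saddle point shows 1.86 Å for N2-C6 and 2.63 Å for C6-Br4 in the transition state.

How far has each bond changed? Note that GFN2-xTB provided charges and Wiberg bond orders. Here the calculation finds an N2-C6 bond order of 0.49 at the saddle point alongside a C6-Br4 bond order of 0.30.

Which partner gives electrons? In the calculation, the substrate has given up charge at the transition state, and the allyl bromide has taken up charge at the transition state.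

Now the energy. Structures and energies were obtained with a neural network potential, OrbMol v2. Note that the zero is the separate molecules, with gas-phase electronic energy, except where stated. How high is this step? The calculation arrives at a barrier that comes to 28.1 kcal/mol. The path was followed from one initial conformer. The potential was fitted to ωB97M-V with def2-TZVPD.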